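Student: How high is the barrier when carbon dioxide adds to this enamine carbon, and how far off was a forecast made from the drawings alone?

Let us begin with what the forecaster could see. It had the drawn structures, the list of bonds that change, the level of theory and the medium, and the questions to be answered. It had no energy, no distance and no bond order from the calculation.

The reaction is `[H]/N=N/[C:6](=[CH:5]/C)[NH2:2].O=[C:8]=[O:3]>>[H]/N=N/[C:6]([CH:5](C)[C:8](=O)[OH:3])=[N:2]\[H]`. To fix the names, partner A is `[H]/N=N/[C:6]([NH2:2])=[CH:5]/C`, which bears N2, C5, C6 and H2, and partner B is `O=[C:8]=[O:3]`, which bears O3 and C8. The drawings say which bonds are at stake. C5-C8 forms, O3-H2 forms, and N2-H2 breaks. The reacting atoms C5, C6, N2, H2, O3 and C8 close a ring of six atoms at the transition state. In the product C5 carries a carboxylic acid group and N2 is part of an imine.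

Now the reasoning toward the guesses. The forecaster reasoned that the lone pair on N2 pushes electron density through C6 onto C5, and that this would let C5 reach C8. It expected two costs to decide the height. The forecaster thought that carbon dioxide is a weak electrophile that would have to bend away from linearity. The forecaster argued that the methyl group on C5 and the azo group on C6 would weaken the attack of C5. On the other side, it expected the hydrogen transfer within the ring to be well aligned, and it expected the product to profit from its conjugated chain of nitrogen, carbon and nitrogen. From this balance the forecaster concluded that the barrier would be of the kind it associated with uncatalysed gas-phase carboxylations of enols and enamines.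

For the geometry, the forecaster assumed that the carbon-carbon bond would run in front of the hydrogen transfer. It pictured a partly made C5-C8 contact at the saddle point, and it expected H2 to sit roughly midway between N2 and O3. The forecaster inferred that such a transition state would be neither early nor late but central.

Then comes the calculated geometry. The saddle point shows 1.72 Å for C5-C8 and 1.63 Å for O3-H2 and 1.07 Å for N2-H2 at the transition state. For comparison, the calculation gives a C5-C8 distance of 1.54 Å at the product end of the path and an O3-H2 distance of 0.99 Å. To ask how much of each bond is there we need one convention: bond orders are Wiberg bond orders in the IAO basis and charges are IAO charges, at B3LYP-D3(BJ)/def2-SVP. With that settled, C5-C8 has covered 72% of the way to its product bond order at the transition state, while O3-H2 has covered 21% of the way to its product bond order. For the bond that gives up the hydrogen, N2-H2 has covered 23% of the way to its product bond order. As for the sequence, along the path O3-H2 lags behind C5-C8, and along the path N2-H2 and O3-H2 change together.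

Now the energy, which also needs its convention: the level is ωB97M-V/def2-TZVP//B3LYP-D3(BJ)/def2-SVP in the gas phase and the energies are given in electronic energy, unless something else is named; a barrier is counted from the complex of the two partners. The calculation gives a barrier of 26.8 kcal/mol in electronic energy above the complex of the two partners at ωB97M-V/def2-TZVP//B3LYP-D3(BJ)/def2-SVP in the gas phase.

That leaves the verdicts, item by item. On the height: the blind forecast of 30.0 kcal/mol for the barrier in electronic energy above the complex of the two partners at ωB97M-V/def2-TZVP//B3LYP-D3(BJ)/def2-SVP in the gas phase came out 3.2 kcal/mol too high. On the carbon-carbon contact: the blind forecast of 2.00 Å for C5-C8 at the transition state came out 0.28 Å too long. On the oxygen-hydrogen contact: the forecast of 1.30 Å for O3-H2 came out 0.33 Å too short. On the place of the saddle point along the path: the blind forecast that the transition state would be central does not hold: the saddle point is early.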